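`[CH:2]#[N+:7][NH-:5].Fc1c(F)c(F)c([C:8]#[CH:4])c(F)c1F>>Fc1c(F)c(F)c(-[c:8]2[cH:2][n:7][nH:5][cH:4]2)c(F)c1F`

`[CH:2]#[N+:7][NH-:5].c1cc([C:8]#[CH:4])co1>>c1cc(-[c:8]2[cH:2][n:7][nH:5][cH:4]2)co1`

Each of the two reactions drawn here, read from left to right, is a 1,3-dipolar cycloaddition of a nitrile imine to an alkyne.

What stays the same in both: the nitrile imine partner, a three-atom chain of C2, N7 and N5. C2 is a terminal carbon with one hydrogen, triple-bonded to N7, which carries the formal plus charge; N5 carries one hydrogen and the formal minus charge. The other partner is a terminal alkyne each time, with C8 triple-bonded to C4 and one hydrogen on C4.

The bond changes are the same for the pentafluorophenyl member and the 3-furyl member. Two bonds form, C2-C8 and N5-C4, joining the ends of the chain to the alkyne carbons. Nothing breaks as drawn: C2-N7, N7-N5 and C8-C4 all remain as bonds of the new ring, which runs C2, N7, N5, C4, C8 and back to C2.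

The one change is the group on C8. In the pentafluorophenyl member it is a benzene ring with fluorine on five positions, bound to C8 through the sixth ring carbon. In the 3-furyl member it is a furan ring, five atoms with one oxygen, bound to C8 through a ring carbon that is not next to the oxygen. Either way the group sits directly on a reacting atom, one that gains a bond.

Each product is a pyrazole with hydrogen on N5, C2 and C4, and with the member's group still on C8.

Both members' barriers are counted from the separated molecules; gaps of 1.0 kcal/mol or less are left uncalled; all barriers here come from one level, B3LYP-D3(BJ)/def2-SVP, in the gas phase; both kinds of energy rest on the geometries computed at B3LYP-D3(BJ)/def2-SVP, and the harmonic frequencies are computed there too; to get the zero-point-corrected energy, the harmonic vibrations' zero-point energy is added to the electronic energy.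

The pentafluorophenyl member comes to a barrier of 5.2 kcal/mol in electronic energy, the 3-furyl member to one of 8.1 kcal/mol: the two lie 2.9 kcal/mol apart, and the pentafluorophenyl member has the lower barrier.

In the zero-point-corrected energy the barrier is 6.3 kcal/mol for the pentafluorophenyl member and 9.1 kcal/mol for the 3-furyl member; between the two lies a gap of 2.8 kcal/mol, the pentafluorophenyl member being the lower.

The pentafluorophenyl member's barrier moves by +1.1 kcal/mol from electronic energy to the zero-point-corrected energy, the 3-furyl member's by +1.0 kcal/mol; the gap, the 3-furyl member's barrier less the pentafluorophenyl member's, goes from +2.9 kcal/mol to +2.8 kcal/mol: a move of 0.1 kcal/mol.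

Over 107 counted pairs, made of 111 reactions of this class, the sizes of the moves have these medians: 0.9 kcal/mol for a barrier, 0.1 kcal/mol for a gap; for eight of ten gaps the move is 0.2 kcal/mol or less; the order that is called in electronic energy, in 50 pairs, stands in the zero-point-corrected energy in 50, is turned round in none and is too close to call in none; the class's count takes in this pair too.

Should a further pair of this class come up, what the gap is in electronic energy serves as the estimate in the zero-point-corrected energy, and eight of ten stay within 0.2 kcal/mol of that; against a gap's 0.1 kcal/mol, a barrier's own median move is 0.9 kcal/mol: twice as much or more; these numbers leave aside how near the harmonic treatment comes to the truth.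

Worked on this pair: a move of 0.1 kcal/mol, within the allowance of 0.2 kcal/mol; and the order stands: the lower barrier is the pentafluorophenyl member's in electronic energy and in the zero-point-corrected energy.

How often such an estimate holds was counted on some computed cases of the class; for further cases it may hold less often.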